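On seeing `[CH:7]#[N+:9][CH2-:8].CC(C)(C)C[C:2]#[CH:3]>>CC(C)(C)C[C:2]1=[CH:3][CH:7]=[N:9][CH2:8]1`, the forecaster thought first of a three-atom dipole with C8 as its reactive carbanion end. As drawn, from left to right, this step is a 1,3-dipolar cycloaddition of a nitrile ylide to an alkyne. Partner A is `[CH:7]#[N+:9][CH2-:8]`, which bears C7, C8 and N9, and partner B is `[CH:3]#[C:2]CC(C)(C)C`, which bears C2 and C3. As drawn, the nitrogen N9 carries the positive formal charge and stands between C7 and C8, and C8 carries the negative one. In the alkyne, C2 bears the neopentyl group and C3 is the terminal carbon. Two bonds form, C7-C3 and C8-C2. The product is a five-membered ring with a carbon-carbon double bond and a carbon-nitrogen double bond.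

The forecaster pictured C8 as the nucleophilic end of the dipole and C7 as its electrophilic end, which is probably mistaken, as the nucleophilic end of a simple nitrile ylide is usually the nitrile carbon, here C7. On its own picture, the forecaster reasoned that the filled orbital of the ylide would donate into the empty orbital of the alkyne, so the bond from C8 to C2 should be considerably more advanced than the bond from C7 to C3. The forecaster expected C7 to trail because the dipole would have to bend before C7 could reach C3. It concluded that C8-C2 would be the shorter of the two forming bonds at the transition state and that C7-C3 would be the longer. The forecaster reasoned that two new carbon-carbon bonds should make the step exothermic, so the transition state should be early and reactant-like, with long forming bonds. The forecaster thought that an alkyne bearing only an alkyl substituent would be a weak partner for the donation. It reasoned that the neopentyl group on C2 would hinder the attack of C8 and slightly raise the empty orbital of the alkyne, so the barrier should stand somewhat above that of the unsubstituted pair.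

The calculation locates a transition state with a single imaginary frequency of 416i cm-1, and the path runs in one stage. At the nitrile end of the dipole the optimised structure has C7-C3 measuring 2.42 Å at the transition state. The forecast of 2.55 Å for C7-C3 came out 0.13 Å too long, which counts as a hit. At the other end of the dipole the structure has C8-C2 measuring 2.47 Å. The forecast of 2.30 Å for C8-C2 came out 0.17 Å too short. The finished ring has C7-C3 measuring 1.47 Å at the product end of the path and C8-C2 measuring 1.51 Å.

How far have the bonds come at the saddle point? The bond orders are of Wiberg's kind, in the IAO basis and the charges are IAO charges, at B3LYP-D3(BJ)/def2-SVP. The forming bonds carry a bond order of 0.23 for C7-C3 at the transition state and a bond order of 0.21 for C8-C2. The same structure has a bond order of 2.62 for C3-C2 and a bond order of 1.47 for N9-C8. C7-C3 has covered 20% of the way to its product bond order, and C8-C2 has covered 21% of the way to its product bond order. On average the two forming bonds stand at 21% of their change in bond order. The blind forecast that the transition state would be early holds: the transition state is early. Between the two forming bonds, at the transition state, C8-C2 and C7-C3 are about equally far along, and the saddle point has a synchronicity of 0.98 at the transition state. Of the stretching of the two forming bonds in the imaginary mode, C7-C3 makes up 52%, and of the stretching of the two forming bonds in the imaginary mode, C8-C2 makes up 48%. On charge, partner A has given up 0.08 e of charge at the transition state, and partner B has taken up 0.08 e of charge at the transition state.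

The energies come next. Unless something else is named, an energy here is an electronic energy at ωB97M-V/def2-TZVP on geometries from B3LYP-D3(BJ)/def2-SVP in the gas phase, and a barrier is counted from the separated molecules. Over the whole step the calculation gives a reaction energy in electronic energy between the separate, relaxed molecules of the two sides at ωB97M-V/def2-TZVP//B3LYP-D3(BJ)/def2-SVP in the gas phase that comes to -93.7 kcal/mol. Two distortions and one interaction make up the climb to the saddle point. The electronic distortion energy of partner B at B3LYP-D3(BJ)/def2-SVP in the gas phase, 7.1 kcal/mol, is smaller than that of partner A, 10.9 kcal/mol. The 10.9 kcal/mol of electronic energy to distort partner A, the 7.1 kcal/mol of electronic energy to distort partner B and the electronic interaction energy of -9.9 kcal/mol between them add up to the barrier of 8.1 kcal/mol in electronic energy above the separated molecules at B3LYP-D3(BJ)/def2-SVP in the gas phase. The final figure for the step is a barrier in electronic energy above the separated molecules at ωB97M-V/def2-TZVP//B3LYP-D3(BJ)/def2-SVP in the gas phase that comes to 10.4 kcal/mol. The blind forecast of 10.0 kcal/mol for the barrier in electronic energy above the separated molecules at ωB97M-V/def2-TZVP//B3LYP-D3(BJ)/def2-SVP in the gas phase came out 0.4 kcal/mol too low, which counts as a hit.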